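`CC/[CH:9]=[N+:3](/C)[O-:2].CS[C:5]#[C:8]C>>CC[C@@H:9]1[N:3](C)[O:2][C:8](C)=[C:5]1SC`

`CC/[CH:9]=[N+:3](/C)[O-:2].C[C:8]#[C:5]C(F)(F)F>>CC[C@@H:9]1[N:3](C)[O:2][C:8](C)=[C:5]1C(F)(F)F`

Each of the two reactions drawn here, read from left to right, is a 1,3-dipolar cycloaddition of a nitrone to an alkyne.

Same in both: the nitrone, where C9 carries an ethyl group and one hydrogen and is double-bonded to N3, and N3 carries a methyl group and O2, with a formal plus charge on N3 and a formal minus on O2. Also the same: an alkyne with a C5-C8 triple bond and a methyl group on C8. The bond changes are shared by the methylthio member and the trifluoromethyl member. C9-C5 forms and O2-C8 forms, and no bond is drawn as breaking outright. C9-N3 drops to a single bond. C5-C8 is triple in the alkyne and double in the product. The one change sits on C5: the methylthio member has a methylthio group there, joined through sulfur, and the trifluoromethyl member has a trifluoromethyl group, joined through its carbon. The varied group therefore stands directly on an atom that takes a new bond. Each product is a neutral five-membered ring of O2, N3, C9, C5 and C8, with the ring double bond between C5 and C8, the methyl group still on N3 and the ethyl group still on C9, a stereocentre drawn as one enantiomer.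

The barriers are given in electronic energy, in the gas phase; the energies at both levels rest on the geometries optimised at B3LYP-D3(BJ)/def2-SVP; which barrier is the lower is said only for gaps over 1.0 kcal/mol; the zero of both barriers is the separated molecules.

The methylthio member comes to a barrier of 15.7 kcal/mol at B3LYP/def2-SVP, the trifluoromethyl member to one of 11.4 kcal/mol; the gap is 4.3 kcal/mol, and the lower barrier is the trifluoromethyl member's.

At B3LYP-D3(BJ)/def2-SVP one finds a barrier of 6.9 kcal/mol for the methylthio member and of 3.2 kcal/mol for the trifluoromethyl member, a gap of 3.7 kcal/mol with the trifluoromethyl member as the lower.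

Going from B3LYP/def2-SVP to B3LYP-D3(BJ)/def2-SVP, the barrier of the methylthio member moves by -8.8 kcal/mol, that of the trifluoromethyl member by -8.2 kcal/mol; the trifluoromethyl member's barrier less the methylthio member's makes a gap of -4.3 kcal/mol before the change and of -3.7 kcal/mol after, a move of 0.6 kcal/mol.

Among 334 counted pairs that 339 reactions of the class form, a gap moves by 0.6 kcal/mol in the median where a barrier moves by 7.4 kcal/mol (sizes alone), and by 1.1 kcal/mol or less in eight pairs of ten; of the 221 pairs whose gap is called at B3LYP/def2-SVP, the order at B3LYP-D3(BJ)/def2-SVP is the same in 190, the reverse in 2 and too close to call in 29; this pair is one of those counted.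

If a further pair of this class is in question, the gap at B3LYP-D3(BJ)/def2-SVP is usually found within 1.1 kcal/mol of the gap at B3LYP/def2-SVP; a single barrier is another matter: its median move, 7.4 kcal/mol, is at least twice the gap's, 0.6 kcal/mol; what is counted is what the change of level does to a pair's gap, not the error of either level.

Here the gap moves by 0.6 kcal/mol, which is within the allowance of 1.1 kcal/mol; the order of the two holds, with the trifluoromethyl member the lower at B3LYP/def2-SVP as at B3LYP-D3(BJ)/def2-SVP.

How often such an estimate holds was counted on some computed cases of the class; for further cases it may hold less often.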